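How different is the barrier of this step in two kinds of calculation, and what allowance belongs on a next step of its class?

Look first at which groups sit on the reacting atoms as drawn: `C[C:9](=O)[C@@H:8](N)[CH2:5]O>>N/[CH:8]=[CH:5]\O.C[CH:9]=O`. What changes in this step is this: a carbon-hydrogen bond forms, a carbon-carbon bond breaks, a carbon-hydrogen bond breaks and a carbon-carbon single bond becomes a double bond; the class of this step holds steps that start from one molecule, taken from two public data sets and computed anew, that share one pattern of such changes with it. For the class it counts which bonds change and which of them share an atom, nothing else in the molecule; no member has more than 10 non-hydrogen atoms.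

The reactant is a chain of four carbons. C9 is a ketone carbon that carries a methyl group and a doubly bonded oxygen. Next to it stands C8, a stereocentre that bears an amino group and one hydrogen. C5, at the end of the chain, is a methylene carbon that bears a hydroxyl group, and H5 is one of its two hydrogens. In this step one molecule comes apart into two. C8-C9 breaks, C5-H5 breaks, and C9-H5 forms. C8-C5 rises to a double bond. At the saddle point, C9, C8, C5 and H5 form a ring of four atoms. In the products, C9 bears the former H5 where it bore C8, and that carbon now belongs to acetaldehyde, `CC=O`. The other product, `N/[CH:8]=[CH:5]\O`, is an alkene with the amino group on C8 and the hydroxyl group on C5, drawn on the same side of the double bond, and C8 is no longer a stereocentre.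

Gas phase, electronic energies, barriers from the minimum at the reactant end of the path; the geometries come from B3LYP-D3(BJ)/def2-SVP. -0.1 kcal/mol: by so much this step's barrier moves from B3LYP/def2-SVP, 73.4 kcal/mol, to B3LYP-D3(BJ)/def2-SVP, 73.3 kcal/mol. Eight of ten of the 309 steps of its class computed alike show a move between -0.6 kcal/mol and +0.3 kcal/mol, with a median of -0.2 kcal/mol: this step lies inside that span. A small median move, -0.2 kcal/mol: the allowance is what to mind; for a next step computed alike expect the barrier at B3LYP-D3(BJ)/def2-SVP within 0.5 kcal/mol of its barrier at B3LYP/def2-SVP plus the class's median: in the class itself that held for eight of ten or more of the steps. If nothing is added, this step's barrier at B3LYP/def2-SVP is 0.1 kcal/mol off the one at B3LYP-D3(BJ)/def2-SVP; once the median is added the distance is 0.1 kcal/mol (the sum: 73.2 kcal/mol): within the allowance. This step is one of the 309 steps counted.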